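Given `CN(C)[N:9](C)[O:1][CH3:3]>>CN(C)[N+:9](C)([O-:1])[CH3:3]`, what does it take to make C3-N9 and break C3-O1, and how high is the barrier of that step?

The steps of one class all share one pattern of changing bonds between the same elements; in this step a carbon-nitrogen bond forms and a carbon-oxygen bond breaks; the members are steps that start from one molecule, taken from two public data sets and computed anew. Membership goes by the changing bonds and by which of them share an atom, not by what else the molecule bears; the largest member has 10 non-hydrogen atoms.

The answer starts from the reactant, a neutral open-chain molecule of seven non-hydrogen atoms with no ring. Its two nitrogens are joined by a single bond. The nitrogen N9 carries three substituents: a methyl group, O1 and the other nitrogen, which bears two methyl groups of its own and so forms a dimethylamino group. O1 has two bonds, one to N9 and one to C3, and together with C3 it makes up a methoxy group on N9. C3 is a methyl carbon with three hydrogens, and O1 is its one neighbour apart from those hydrogens. As drawn, the reactant has no formal charge on any atom. The three reacting atoms lie in a chain, with O1 in the middle, bonded to both C3 and N9. C3 therefore has to form its new bond to an atom that is one bond away from its present partner. C3-O1 breaks and C3-N9 forms. At the saddle point, C3, O1 and N9 form a ring of three atoms. The product has C3 as a new methyl group on N9, which now bears a formal positive charge, while O1 is bonded to N9 alone and bears a formal negative charge.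

In this class one molecule passes through the saddle point; its barriers here are measured from the minimum at the reactant end of the path, at B3LYP-D3(BJ)/def2-SVP, on that level's own geometries and harmonic frequencies, the gas ideal at 1 atm, 298.15 K. To the electronic barrier are added the changes in zero-point energy and thermal enthalpy and the entropy term, which is minus the temperature times the change in entropy. This step's barrier: 76.6 kcal/mol in electronic energy, 75.4 kcal/mol in free energy; the correction is -1.2 kcal/mol. 111 steps counted for the class: a median correction of -1.6 kcal/mol, four in five between -2.4 kcal/mol and -0.5 kcal/mol; this step's correction lies inside that range. The rule to carry over: electronic barrier less 1.6 kcal/mol gives the barrier in free energy, within 1.1 kcal/mol for at least four in five counted steps. The rule's answer for this step is 75.0 kcal/mol, the calculated barrier 75.4 kcal/mol; they part by 0.4 kcal/mol: inside the margin.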